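`[CH:8]#[N+:6][NH-:7].CC(=O)OC[C:2]1=[CH:1]CCCC1`

Two bonds have to be made: C8-C2 and N7-C1. I write the reaction out: `[CH:8]#[N+:6][NH-:7].CC(=O)OC[C:2]1=[CH:1]CCCC1>>CC(=O)OC[C@@:2]12CCCC[C@@H:1]1[NH:7][N:6]=[CH:8]2`. As drawn, from left to right, this step is a 1,3-dipolar cycloaddition of a nitrile imine to an alkene.

Now I read the drawing atom by atom. On the left, C8 carries one hydrogen and a triple bond to N6. N6 carries the formal plus charge and is joined to N7. N7 carries one hydrogen and the formal minus charge. So the chain C8, N6, N7 has three atoms, and its two ends are C8 and N7. The other partner is a six-membered ring. C2 and C1 are joined by a double bond in it. C2 also carries a methylene group, and that methylene bears the acetate ester. C1 carries one hydrogen.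

On the right, C8 is bonded to C2 and N7 to C1. C2 now has four carbon neighbours. C1 now has N7, C2, a ring carbon and one hydrogen around it. The product holds a five-membered ring fused to the six-membered ring. C8-N6 is drawn triple on the left and double on the right. C2-C1 is drawn double on the left and single on the right. Both stay bonded, so neither counts as a bond that breaks.

That is the drawing. Now the path, and I fix my terms: the setting, unless another is named: electronic energy, B3LYP-D3(BJ)/def2-SVP, the gas phase, with a barrier measured from the complex of the two partners. Bond orders are Wiberg bond orders in the IAO basis.

My eye goes to C8-C2 and N7-C1. In the calculation, 26% of the way along the stretch of the path in which the bonds change, the electronic energy at B3LYP-D3(BJ)/def2-SVP in the gas phase lies 12.0 kcal/mol above the complex of the two partners; C8-C2 measures 2.31 Å (bond order 0.21), N7-C1 measures 2.50 Å (0.18).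

Where does the transition state lie? 31% of the stretch of the path in which the bonds change lies before the transition state. How high is it? The calculation finds a barrier that comes to 12.3 kcal/mol above the complex of the two partners, in electronic energy at B3LYP-D3(BJ)/def2-SVP in the gas phase. Beside it stands a barrier that comes to 14.5 kcal/mol above the complex of the two partners, in electronic energy at ωB97M-V/def2-TZVP//B3LYP-D3(BJ)/def2-SVP in the gas phase.

How far have the two forming bonds come there? At the transition state the two forming bonds stand, on average, at 26% of their change in bond order; under 40% counts as early and over 60% as late, so it is early; the per cent of the stretch measures something else, the place on the way. Along the path the bonds change in one stage.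

I return to C8-C2 and N7-C1. On the computed path, 98% of the way along the stretch of the path in which the bonds change, the electronic energy at B3LYP-D3(BJ)/def2-SVP in the gas phase lies 36.4 kcal/mol below the complex of the two partners; C8-C2 measures 1.56 Å (bond order 0.95), N7-C1 measures 1.72 Å (0.87). The path goes on beyond the point at 98% of that stretch: the energy there is still 14.1 kcal/mol above the minimum at the product end of the path. The step comes with a reaction energy that comes to -50.5 kcal/mol between the minima at the two ends of the path, in electronic energy at B3LYP-D3(BJ)/def2-SVP in the gas phase.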